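`C/[N:6]=[C:8](\c1cccnc1)[O:5][c:1]1ccccc1`

C1 is a carbon of a phenyl ring and is bound to O5. O5 sits on C8, which also carries a pyridine ring. C8 is double-bonded to N6, and N6 bears a methyl group.

The step as drawn is `C/[N:6]=[C:8](\c1cccnc1)[O:5][c:1]1ccccc1>>C[N:6]([C:8](c1cccnc1)=[O:5])[c:1]1ccccc1`. The step drawn here, read from left to right, is a Chapman rearrangement. C1-N6 forms and C1-O5 breaks. In the drawing, O5-C8 rises to a double bond and C8-N6 drops to a single bond.

How hard should this step be? The forecaster reasoned that C1 would be a poor target for N6 because the phenyl ring had no withdrawing substituent. It thought that N6 would be a weak nucleophile, with only a methyl group to help it. It assumed that N6, C1, C8 and O5 would have to come close at the transition state. The forecaster concluded that the step would be hard.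

How should the bonds share the work? The forecaster expected addition to the ring to come first, because the ring could accept N6 while O5 stayed attached. It reasoned that C1-N6 would change before C1-O5. The forecaster pictured a path in two stages under one transition state. It judged that the transition state would be central.

Now to the calculation. What follows is electronic energy at B3LYP-D3(BJ)/def2-SVP in the gas phase wherever nothing else is named, with each barrier counted from the minimum at the reactant end of the path. By bond order is meant the Wiberg bond order in the IAO basis, by charge the IAO charge.

The two bonds to read on the climb are C1-N6 and C1-O5: at 25% of the stretch of the path in which the bonds change the electronic energy at B3LYP-D3(BJ)/def2-SVP in the gas phase is 31.7 kcal/mol above the minimum at the reactant end of the path, with C1-N6 at 2.03 Å (bond order 0.21), C1-O5 at 1.53 Å (0.82).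

How high is the summit? The calculation gives a barrier of 40.0 kcal/mol in electronic energy above the minimum at the reactant end of the path at B3LYP-D3(BJ)/def2-SVP in the gas phase. Beside it stands a barrier of 40.8 kcal/mol in electronic energy above the minimum at the reactant end of the path at ωB97M-V/def2-TZVP//B3LYP-D3(BJ)/def2-SVP in the gas phase. The blind forecast of 40.0 kcal/mol for the barrier in electronic energy above the minimum at the reactant end of the path at B3LYP-D3(BJ)/def2-SVP in the gas phase came out exactly right, which counts as a hit.

Where does the transition state lie? The transition state comes at 46% of the stretch of the path in which the bonds change. The position: the blind forecast that the transition state would be central holds: judged by how far the bond changes have come, the transition state is central.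

Do C1-N6 and C1-O5 change together or one after the other? C1-N6 reaches half of its change at 46% of the stretch of the path in which the bonds change, and C1-O5 reaches half of its change at 52% of that stretch. The blind forecast that C1-N6 would change before C1-O5 along the path has the numbers leaning its way: they put C1-N6 ahead, though not by enough on every measure for a firm call. As for the shape of the path, the forecast that the path would run in two stages does not hold: the path has a single stage.

On the other side of the summit the bonds to read are again C1-N6 and C1-O5: at 97% of the stretch of the path in which the bonds change the electronic energy at B3LYP-D3(BJ)/def2-SVP in the gas phase is 4.4 kcal/mol above the minimum at the reactant end of the path, with C1-N6 at 1.50 Å (bond order 0.94), C1-O5 at 2.19 Å (0.05). At 97% of that stretch the path is not yet at its end: the energy there lies 22.1 kcal/mol above the minimum at the product end of the path. The step as a whole has a reaction energy in electronic energy between the minima at the two ends of the path at B3LYP-D3(BJ)/def2-SVP in the gas phase that comes to -17.7 kcal/mol.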